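On seeing the structures, the forecaster thought of an alkyl group shifting from one terminus of a three-atom unit to the other within one molecule. The structures themselves can be read plainly. The reactant is `C[C:3](C)=[C:7](N)[N:9](N)[CH:6](C)C` and the product is `C[C:3](C)(/[C:7](N)=[N:9]/N)[CH:6](C)C`. In the reactant the isopropyl carbon C6 is bonded to N9, which also bears an amino group. N9 is bonded to C7, and C7 carries an amino group of its own and a double bond to C3, a carbon with two methyl groups. In the product C6 sits on C3, which then has four carbon neighbours. Between the two drawings C6-N9 breaks and C6-C3 forms. C7-C3 drops to a single bond, and N9-C7 rises to a double bond. The reacting atoms C6, N9, C7 and C3 make up a ring of four atoms at the transition state.

The forecaster pictured C6 bridging N9 and C3 in that four-membered arrangement, with both partial bonds expected to be long. It reasoned that such a shift of a saturated carbon should be electronically disfavoured, and that polar character would relieve this only in part. The forecaster argued that the two methyl groups on C3 and the branching at C6 would add to the cost, so the barrier should be high. The forecaster thought the reaction would release some energy, because a carbon-carbon single bond would replace a weaker carbon-nitrogen single bond and the product would gain conjugation. The forecaster concluded that the transition state should therefore be central. It reasoned that both changing bonds should be stretched, and that the carbon-carbon contact should be the longer of the two because it was thought to be the weaker-developed partner.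

The geometry comes next. The saddle point of the calculation shows C6-C3 at 2.70 Å and C6-N9 at 2.19 Å at the transition state. For what follows on bonding, the charges are IAO charges and the bond orders are of Wiberg's kind, in the IAO basis, at B3LYP-D3(BJ)/def2-SVP on the data set's geometries. The calculation gives a C6-C3 bond order of 0.29 at the transition state and a C6-N9 bond order of 0.40. On how far each has come: C6-C3 stands at 28% of its change in bond order, and C6-N9 stands at 59% of its change in bond order. On the pair as a whole: the two forming and breaking bonds have made 44% of their change in bond order on average. The two bonds inside the three-atom unit show an N9-C7 bond order of 1.43 and a C7-C3 bond order of 1.23. For the migrating carbon the calculation gives a charge of 0.00 e on C6, and for its two partners a charge of -0.27 e on N9 and a charge of -0.16 e on C3.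

The question of height remains. For the energies, the level is B3LYP-D3/TZVP in the gas phase and the energies are given in electronic energy, unless something else is named; a barrier is counted from the reactant as the data set optimised it on its own. The energies are the RGD1 data set's own, at B3LYP-D3/TZVP; the set assigned the saddle point to this reaction with a trained classifier and reports no path followed from it at a DFT level; bond orders and charges are ours, at B3LYP-D3(BJ)/def2-SVP on the data set's geometries. The calculation gives a 70.6 kcal/mol barrier in electronic energy at B3LYP-D3/TZVP in the gas phase (above the reactant as the data set optimised it on its own). Between the two sides it gives a reaction energy of -17.3 kcal/mol in electronic energy at B3LYP-D3/TZVP in the gas phase (between the molecules of the two sides, each as the data set optimised it on its own). For the back reaction it gives a reverse barrier of 87.9 kcal/mol in electronic energy at B3LYP-D3/TZVP in the gas phase (above the product as the data set optimised it on its own).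

The verdicts come item by item. On the forming bond: the blind forecast of 2.15 Å for C6-C3 at the transition state came out 0.55 Å too short. On the breaking bond: the forecast of 2.05 Å for C6-N9 came out 0.14 Å too short, which counts as a hit. On the position of the saddle point: the blind forecast that the transition state would be central holds: this is a central transition state. On the barrier: the blind forecast of 42.0 kcal/mol for the barrier in electronic energy at B3LYP-D3/TZVP in the gas phase (above the reactant as the data set optimised it on its own) came out 28.6 kcal/mol too low.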